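The forecaster had the structures and nothing more. It had the bonds that change, the level and the medium. It had no number of the calculation: no length, no energy, no orbital. I begin where it began, with the drawing. Here is the step as drawn: `C[C:1](C)=[S+:3][O-:2].N#C[C:7]#[C:4]C#N>>C[C:1]1(C)[S:3][O:2][C:4](C#N)=[C:7]1C#N`.

As drawn, from left to right, this step is a 1,3-dipolar cycloaddition of a sulfine (a thiocarbonyl oxide) to an alkyne.

Partner A is `C[C:1](C)=[S+:3][O-:2]`, which bears C1, O2 and S3, and partner B is `N#C[C:7]#[C:4]C#N`, which bears C4 and C7.

I read the drawing atom by atom. C1 carries two methyl groups and a double bond to S3. S3 bears a formal plus charge. O2 sits on S3 and bears a formal minus charge. C4 and C7 are the two alkyne carbons. Each of them carries one cyano group. On the right-hand side a ring of five atoms is drawn: C1, S3, O2, C4 and C7. Two bonds form, C1-C7 and O2-C4. C1-S3 drops to a single bond. C7-C4 is drawn triple on the left and double on the right. S3-O2 is drawn single on both sides. That is the drawing, and I take it as fixed.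

Now the forecaster's line of thought. The forecaster reasoned that the two cyano groups would pull the empty orbital of the alkyne down in energy. It expected the sulfine termini to donate into that orbital. The forecaster judged that encounter to be favorable electronically. It argued that a bimolecular encounter would pay an entropic price on top of the electronic barrier. The forecaster concluded that the free-energy barrier would combine the two.

The lengths came next in its reasoning. The forecaster reasoned that a symmetric alkyne would give no electronic preference between the new bonds. It expected any difference to come from the sulfine side. The two methyl groups on C1 should hinder the approach to C7, so that C1-C7 should stay the longer forming bond. The small charged O2 should reach C4 closely, and O2-C4 should be the shorter forming bond. The forecaster thought the forming bonds would stand within bonding range at the transition state. It concluded that the transition state would be central.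

Now I go to the calculation, one question at a time. What does the path look like? The path has a single stage, and the saddle point has a single imaginary frequency of 442i cm-1. At that point the reacting atoms form a ring of five atoms. How does the motion divide between the two bonds that form? Of the stretching of the two forming bonds in the imaginary mode, C1-C7 makes up 21%. Of the stretching of the two forming bonds in the imaginary mode, O2-C4 makes up 79%.

Next the distances. I begin with C1-C7. The path closes with C1-C7 measuring 1.53 Å at the product end of the path. The saddle point has C1-C7 measuring 2.53 Å at the transition state. The forecast of 2.30 Å for C1-C7 was 0.23 Å too short.

Now O2-C4. The path ends with O2-C4 measuring 1.34 Å at the product end of the path. The optimised structure at the saddle point has O2-C4 measuring 1.81 Å at the transition state. The forecast of 2.10 Å for O2-C4 was 0.29 Å too long.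

Bond orders come next. Bond orders are Wiberg bond orders in the IAO basis, at B3LYP-D3(BJ)/def2-SVP. The saddle point shows a C1-C7 bond order of 0.21 at the transition state and an O2-C4 bond order of 0.48. The other three bonds of the ring show a C1-S3 bond order of 1.37, a C7-C4 bond order of 2.11 and an S3-O2 bond order of 1.06. How far have the two new bonds come? C1-C7 has covered 21% of the way to its product bond order. O2-C4 has covered 42% of the way to its product bond order. On average the two forming bonds stand at 32% of their change in bond order, and the step has a synchronicity of 0.67 at the transition state. The blind forecast that the transition state would be central does not hold: this is an early transition state.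

I move to the orbitals and the energies. Barriers are counted from the separated molecules; unless something else is named they are given in free energy (harmonic, 1 M), in the gas phase, at ωB97M-V/def2-TZVP//B3LYP-D3(BJ)/def2-SVP. I write down the HOMO of partner A at -6.4 eV at B3LYP-D3(BJ)/def2-SVP and the LUMO of partner A at -1.8 eV at B3LYP-D3(BJ)/def2-SVP. Beside them I write the HOMO of partner B at -9.1 eV at B3LYP-D3(BJ)/def2-SVP and the LUMO of partner B at -3.3 eV at B3LYP-D3(BJ)/def2-SVP. The gap from the HOMO of partner B to the LUMO of partner A at B3LYP-D3(BJ)/def2-SVP, 7.3 eV, is larger than the gap from the HOMO of partner A to the LUMO of partner B at B3LYP-D3(BJ)/def2-SVP, 3.0 eV.

What does it cost to bend the partners into their saddle-point shapes, and what do they gain from each other? The 13.1 kcal/mol of electronic energy to distort partner A, the 14.5 kcal/mol of electronic energy to distort partner B and the electronic interaction energy of -20.5 kcal/mol between them add up to the barrier of 7.1 kcal/mol in electronic energy above the separated molecules at B3LYP-D3(BJ)/def2-SVP in the gas phase.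

Now I change to free energy. The whole step carries a reaction energy in free energy (harmonic, 1 M) between the separate, relaxed molecules of the two sides at ωB97M-V/def2-TZVP//B3LYP-D3(BJ)/def2-SVP in the gas phase that comes to -38.2 kcal/mol. The barrier is the last thing I need. The calculation arrives at a barrier in free energy (harmonic, 1 M) above the separated molecules at ωB97M-V/def2-TZVP//B3LYP-D3(BJ)/def2-SVP in the gas phase that comes to 26.4 kcal/mol. The blind forecast of 18.0 kcal/mol for the barrier in free energy (harmonic, 1 M) above the separated molecules at ωB97M-V/def2-TZVP//B3LYP-D3(BJ)/def2-SVP in the gas phase was 8.4 kcal/mol too low.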